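Start with what the forecaster could see, and what not. It saw the structures, the bonds that change, the level, the medium and the question, and it saw no number of the calculation. You get the same view of the structures: `O=[S@@:9]1[CH2:7][CH:5]=[CH:8][C@H:1](Cc2ccccc2)[O:6]1>>O=[S:9]=[O:6].c1ccc(C/[CH:1]=[CH:8]/[CH:5]=[CH2:7])cc1`

Read the ring off the drawing before anything else. Its six atoms run S9, C7, C5, C8, C1, O6 and back to S9. C5 and C8 share the double bond, C1 bears the benzyl group, and S9 carries a further oxygen outside the ring. Two bonds break, C7-S9 and C1-O6. On the right you find free sulfur dioxide and an open chain. There C7-C5 and C8-C1 have each risen to a double bond, as has O6-S9 in the sulfur dioxide, and C5-C8 has dropped to a single bond.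

The step drawn here, read from left to right, is a retro-hetero-Diels-Alder loss of sulfur dioxide from a sultine to a diene.

What would you guess from the drawing alone? The forecaster reasoned that six electrons would move around the ring and would hold the barrier down. It also argued that rings of this kind should shed sulfur dioxide on gentle heating, and that this should fix the height of the barrier.

How long should the two breaking bonds be at the top of the climb? The forecaster judged the carbon-sulfur bond long and weak to begin with. It reasoned that sulfur should readily accept negative charge and that C7-S9 should therefore stretch furthest. The forecaster expected the carbon-oxygen bond to start shorter and stronger. It thought that the alkyl substituent on C1 could support a little positive charge and that this would help C1-O6 loosen too. It still expected C1-O6 to lag behind C7-S9.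

And the look of the whole structure? The forecaster pictured both bonds well past their equilibrium lengths and the new pi bond only partly formed. It concluded that the transition state should sit roughly midway along the path.

Now turn to the calculation. The saddle point is endo, and its reacting atoms form a ring of six. It has a single imaginary frequency of 335i cm-1. The path runs in one stage.

How high is the climb? Barriers are counted from the minimum at the reactant end of the path; unless something else is named they are given in enthalpy, in the gas phase, at ωB97M-V/def2-TZVP//B3LYP-D3(BJ)/def2-SVP. With the saddle point and the minima on both sides kept as optimised at B3LYP-D3(BJ)/def2-SVP, the barrier in enthalpy above the minimum at the reactant end of the path in the gas phase comes to 13.3 kcal/mol at B3LYP-D3(BJ)/def2-SVP, 21.1 kcal/mol at M06-2X/6-31G(d), 14.1 kcal/mol at PBE0-D3(BJ)/def2-TZVP, 18.0 kcal/mol at ωB97X-D/6-311+G(d,p) and 17.6 kcal/mol at ωB97M-V/def2-TZVP. The blind forecast of 28.0 kcal/mol for the barrier in enthalpy above the minimum at the reactant end of the path at ωB97M-V/def2-TZVP//B3LYP-D3(BJ)/def2-SVP in the gas phase was 10.4 kcal/mol too high. The step as a whole carries a reaction energy in enthalpy between the minima at the two ends of the path at ωB97M-V/def2-TZVP//B3LYP-D3(BJ)/def2-SVP in the gas phase that comes to 3.1 kcal/mol.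

Next, take the two breaking bonds one at a time. The ring begins with C7-S9 measuring 1.87 Å at the reactant end of the path and C1-O6 measuring 1.45 Å. Then the optimised structure has C7-S9 measuring 2.22 Å at the transition state. The forecast of 2.45 Å for C7-S9 was 0.23 Å too long. On the oxygen side you find C1-O6 measuring 1.99 Å. The forecast of 2.05 Å for C1-O6 was 0.06 Å too long, which counts as a hit.

How far have the bonds come by that point? By bond order is meant the Wiberg bond order in the IAO basis, by charge the IAO charge, at B3LYP-D3(BJ)/def2-SVP. The carbon chain shows C7-C5 with a bond order of 1.34 at the transition state, C8-C1 with a bond order of 1.36 and C5-C8 with a bond order of 1.49. The breaking bonds show C7-S9 with a bond order of 0.45 and C1-O6 with a bond order of 0.38. C7-S9 stands at 49% of its change in bond order, and C1-O6 stands at 60% of its change in bond order. The forecaster's guess that C1-O6 would lag behind C7-S9 does not hold. On average the two breaking bonds stand at 54% of their change in bond order. The blind forecast that the transition state would be central holds: the transition state is central.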